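We begin with what the forecaster had in front of it: the drawn structures and the bonds that change, and not one number from the calculation. It had no energy, no length and no bond order to lean on. Here is what we put on the board: `C[S@:9]([CH2:4][C:6](Cl)=[CH2:8])=[N:7]C(=O)c1ccccc1F>>C[S:9][N:7](C(=O)c1ccccc1F)[CH2:8][C:6](Cl)=[CH2:4]`.

The step drawn here, read from left to right, is a [2,3] rearrangement of an allyl sulfilimine to an N-allyl sulfenamide.

Let us read the left side atom by atom. S9 carries a methyl group, the methylene carbon C4 and a nitrogen, N7, through a drawn double bond. N7 bears a fluorobenzoyl group. C4 is joined to C6, C6 bears a chlorine, and C6 is double-bonded to the terminal methylene carbon C8. On the right side S9 keeps its methyl group and its link to N7, and the sulfur-nitrogen link is now drawn single. The new bond C8-N7 forms and C4-S9 breaks. C8-C6 drops to a single bond, and C6-C4 rises to a double bond.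

What can somebody make of this with nothing else to go on? The forecaster reasoned that the acyl group would pull the nitrogen lone pair into the carbonyl. That pull should leave N7 a weaker nucleophile than in a bare sulfilimine, and it should raise the barrier somewhat. The forecaster still expected N7 to be a competent nucleophile. The forecaster judged that the chlorine on C6 would have a small net effect on the barrier, and it thought the methyl on sulfur would play no part. The forecaster inferred a value for the barrier from these points. The breaking C4-S9 should be stretched beyond its normal single-bond length, and the forming C8-N7 should already show a clear bonding interaction. Both partial bonds should stand roughly midway between their reactant and product values. The forecaster concluded that the transition state would be central.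

Now we turn to the calculation. The setting, unless another is named: free energy (low modes after Grimme, 1 M), ωB97M-V/def2-TZVP//B3LYP-D3(BJ)/def2-SVP, the gas phase, with a barrier measured from the reactant at its lowest located minimum.

What kind of path do we have? The transition state has a single imaginary frequency of 265i cm-1, and the path runs in one stage. What does the whole step deliver? We find a -18.3 kcal/mol reaction energy at ωB97M-V/def2-TZVP//B3LYP-D3(BJ)/def2-SVP in the gas phase, in free energy (low modes after Grimme, 1 M), between the reactant and the product, each at its lowest located minimum. And how high is the climb? The calculation gives a 23.4 kcal/mol barrier at ωB97M-V/def2-TZVP//B3LYP-D3(BJ)/def2-SVP in the gas phase, in free energy (low modes after Grimme, 1 M), above the reactant at its lowest located minimum. The blind forecast of 23.0 kcal/mol for the barrier in free energy (low modes after Grimme, 1 M) above the reactant at its lowest located minimum at ωB97M-V/def2-TZVP//B3LYP-D3(BJ)/def2-SVP in the gas phase was 0.4 kcal/mol too low, which counts as a hit.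

Now the breaking bond. We start from a C4-S9 distance of 1.89 Å at the reactant end of the path, and at the saddle point we have a C4-S9 distance of 2.36 Å at the transition state. The forecast of 2.35 Å for C4-S9 was 0.01 Å too short, which counts as a hit.

The forming bond comes next on the board. It ends up at a C8-N7 distance of 1.46 Å at the product end of the path, and the optimised structure of the transition state has a C8-N7 distance of 2.29 Å at the transition state. The forecast of 2.15 Å for C8-N7 was 0.14 Å too short, which counts as a hit.

The charges are IAO charges and the bond orders are of Wiberg's kind, in the IAO basis, at B3LYP-D3(BJ)/def2-SVP. With that on the board, how far has each bond come? The transition state carries a C8-N7 bond order of 0.27 at the transition state and a C4-S9 bond order of 0.44. In the allyl frame it has a C6-C4 bond order of 1.37 and a C8-C6 bond order of 1.53. C8-N7 has made 26% of its change in bond order, and C4-S9 has made 47% of its change in bond order. Of the stretching of the two forming and breaking bonds in the imaginary mode, C8-N7 makes up 54%.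

What about the two heteroatoms? S9 carries 0.86 e on S9 at the reactant end of the path, and then 0.60 e on S9 at the transition state. N7 carries -0.66 e on N7 at the reactant end of the path, and then -0.54 e on N7 at the transition state.

Last on the board comes the look of the transition state as a whole. Along the path C4-S9 changes before C8-N7, and at the transition state, C4-S9 is further along than C8-N7. The step has a synchronicity of 0.72 at the transition state. On average the two forming and breaking bonds stand at 37% of their change in bond order at the transition state. The blind forecast that the transition state would be central does not hold: this is an early transition state.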